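`CC(C)(C)[C:7]1=[CH:8][C@@H:3](C)[C:5](=[O:4])[CH2:6]1`

We begin with the groups around the carbonyl carbon. C5 carries the oxygen O4 and has two ring neighbours: C3, which bears a methyl group and a hydrogen, and C6, a methylene carbon. C6 is bonded to C7, which carries the tert-butyl group and is joined by a double bond to C8, and C8 is bonded to C3. Counting round, that makes a ring of five atoms. We write the whole step on the board: `CC(C)(C)[C:7]1=[CH:8][C@@H:3](C)[C:5](=[O:4])[CH2:6]1>>CC(C)(C)[C:7](/[CH:8]=[CH:3]\C)=[CH2:6].[C-:5]#[O+:4]`.

The step drawn here, read from left to right, is a cheletropic loss of carbon monoxide from a cyclic ketone to a diene.

Let us go through what has to change. C3-C5 breaks and C6-C5 breaks, which takes C5 and O4 out of the ring as one small molecule. C5-O4 rises to a triple bond. C3-C8 rises to a double bond, C7-C6 rises to a double bond, and C8-C7 drops to a single bond. The methyl group then stands on C3, one end of the diene, and the tert-butyl group stands on C7, an inner carbon of it.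

The saddle point of this step and the minima on both sides were optimised at B3LYP-D3(BJ)/def2-SVP, and each other level we use is a single point on those structures. That leaves us with open questions. How high is the barrier to breaking C3-C5 and C6-C5? How far does that number differ from one level to the next? And what of the energy between the two sides of the reaction?

For our bookkeeping, energies are given in electronic energy at B3LYP-D3(BJ)/def2-SVP in the gas phase, unless something else is named, and a barrier is counted from the reactant at its lowest located minimum.

We take the shifts ahead of the barriers. We start with the level that has the basis set of the geometry's own level and another functional. Going from B3LYP-D3(BJ)/def2-SVP to PBE0-D3(BJ)/def2-SVP//B3LYP-D3(BJ)/def2-SVP, in electronic energy in the gas phase, raises the barrier, counted from the reactant at its lowest located minimum, by 7.6 kcal/mol. The remaining two levels share one basis set and differ in functional. Going from B3LYP-D3(BJ)/def2-SVP to M06-2X/def2-TZVP//B3LYP-D3(BJ)/def2-SVP, in electronic energy in the gas phase, raises the barrier, counted from the reactant at its lowest located minimum, by 1.1 kcal/mol. The other member of the pair comes next. Going from B3LYP-D3(BJ)/def2-SVP to ωB97X-D/def2-TZVP//B3LYP-D3(BJ)/def2-SVP, in electronic energy in the gas phase, raises the barrier, counted from the reactant at its lowest located minimum, by 5.7 kcal/mol.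

Now the barriers themselves, in the same order of levels. The optimised saddle point carries a barrier in electronic energy above the reactant at its lowest located minimum at B3LYP-D3(BJ)/def2-SVP in the gas phase that comes to 58.6 kcal/mol. The first of the single points puts on the board a barrier in electronic energy above the reactant at its lowest located minimum at PBE0-D3(BJ)/def2-SVP//B3LYP-D3(BJ)/def2-SVP in the gas phase that comes to 66.3 kcal/mol. Beside it we write a barrier in electronic energy above the reactant at its lowest located minimum at M06-2X/def2-TZVP//B3LYP-D3(BJ)/def2-SVP in the gas phase that comes to 59.7 kcal/mol. The last entry in this column is a barrier in electronic energy above the reactant at its lowest located minimum at ωB97X-D/def2-TZVP//B3LYP-D3(BJ)/def2-SVP in the gas phase that comes to 64.3 kcal/mol.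

Now the two sides of the reaction: the ketone on the left, the diene and carbon monoxide on the right. The geometry's own level gives a reaction energy of 33.2 kcal/mol in electronic energy between the separate, relaxed molecules of the two sides at B3LYP-D3(BJ)/def2-SVP in the gas phase. The next entry is a reaction energy of 43.4 kcal/mol in electronic energy between the separate, relaxed molecules of the two sides at PBE0-D3(BJ)/def2-SVP//B3LYP-D3(BJ)/def2-SVP in the gas phase. Beside it stands a reaction energy of 26.7 kcal/mol in electronic energy between the separate, relaxed molecules of the two sides at M06-2X/def2-TZVP//B3LYP-D3(BJ)/def2-SVP in the gas phase. The column closes with a reaction energy of 31.0 kcal/mol in electronic energy between the separate, relaxed molecules of the two sides at ωB97X-D/def2-TZVP//B3LYP-D3(BJ)/def2-SVP in the gas phase.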